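The reactant, `[CH:9]1=[C:7](c2ccncc2)[CH2:5]O[CH2:6]1`, is a ring of five atoms, four carbons and one oxygen, with a pyridyl group as its only substituent. That group is joined through the carbon opposite its nitrogen, and it stands on C7. C7 is doubly bonded to C9, which carries one hydrogen. C5 lies next to C7, C6 lies next to C9, and the ring oxygen links C5 to C6. The four ring carbons thus form an unbroken chain that the oxygen closes. C5 and C6 are saturated and each carries two hydrogens: H5 is one of the pair on C5, and H6 is one of the pair on C6. One atom stands between the pyridyl group and C5, two stand between it and C6, and the oxygen is a neighbour of both carbons. As drawn, from left to right, this step is a loss of dihydrogen from a five-membered ring (a 1,4-elimination across the ring).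

In the drawn change H5-C5 breaks, C6-H6 breaks and H5-H6 forms, so the two hydrogens leave as one molecule. Within the ring C5-C7 rises to a double bond, C9-C6 rises to a double bond and C7-C9 drops to a single bond. C5 and C6 each keep one hydrogen. Neither the ring oxygen nor the nitrogen of the pyridyl group appears among the bonds that change.

From these structures the forecaster pictured H5 and H6 being drawn toward each other across the ring while the double bond shifted. It reasoned that such a step would be an allowed pericyclic process. The forecaster argued that the height of the barrier would come from the demand on the two breaking bonds, which would have to stretch at once toward an H5-H6 bond still forming. The forecaster thought that the pyridyl group would make C6-H6 and H5-C5 differ only slightly. It reasoned that both leaving hydrogens would stand on carbons bonded to the same oxygen and that the pericyclic character would enforce closely synchronous motion. C6-H6 and H5-C5 should therefore lengthen together, with H5-H6 forming as they break, and neither carbon should lose its hydrogen first. The forecaster concluded that the transition state would lie midway along the path, since H5-H6 would have to be well formed while the breaking bonds were already stretched. The descent should be one continuous run to the products, with no intermediate plateau.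

For the path itself, the level is B3LYP-D3(BJ)/def2-SVP in the gas phase and the energies are given in electronic energy, unless something else is named; a barrier is counted from the minimum at the reactant end of the path. Bond orders are Wiberg bond orders in the IAO basis and charges are IAO charges. Where does the transition state lie, and how do the two leaving hydrogens stand there between each other and their carbons? The transition state comes at 37% of the stretch of the path in which the bonds change. At 37% of the stretch of the path in which the bonds change the electronic energy at B3LYP-D3(BJ)/def2-SVP in the gas phase is 51.2 kcal/mol above the minimum at the reactant end of the path, with H5-H6 at 1.06 Å (bond order 0.42), H5-C5 at 1.50 Å (0.47), C6-H6 at 1.52 Å (0.45). The climb to this transition state comes out as a 51.2 kcal/mol barrier in electronic energy above the minimum at the reactant end of the path at B3LYP-D3(BJ)/def2-SVP in the gas phase. Beside it stands a 53.9 kcal/mol barrier in electronic energy above the minimum at the reactant end of the path at ωB97M-V/def2-TZVP//B3LYP-D3(BJ)/def2-SVP in the gas phase. On the height of the climb, the blind forecast of 47.0 kcal/mol for the barrier in electronic energy above the minimum at the reactant end of the path at B3LYP-D3(BJ)/def2-SVP in the gas phase lies 4.2 kcal/mol under the calculated value. As for the place of the saddle point on the path, the blind forecast that the transition state would be central holds: judged by how far the bond changes have come, the transition state is central.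

The two breaking bonds can now be set side by side. C6-H6 and H5-C5 are about equally far along at the transition state. Over the stretch as a whole, H5-C5 reaches half of its change at 37% of the stretch of the path in which the bonds change, and C6-H6 reaches half of its change at 37% of that stretch. The bond that forms has its own mark: H5-H6 reaches half of its change at 41% of that stretch. The blind forecast that the two bonds would change together along the path holds: along the path C6-H6 and H5-C5 change together.

Beyond the saddle point the same three contacts are the ones to read, first the distance between the two hydrogens and then the distance from each hydrogen to its carbon. At 50% of the stretch of the path in which the bonds change the electronic energy at B3LYP-D3(BJ)/def2-SVP in the gas phase is 47.9 kcal/mol above the minimum at the reactant end of the path, with H5-H6 at 0.90 Å (bond order 0.63), H5-C5 at 1.63 Å (0.28), C6-H6 at 1.65 Å (0.27). Further along, the same atoms stand as follows in the calculation: at 71% of that stretch the energy is 36.6 kcal/mol, with H5-H6 at 0.79 Å (bond order 0.84), H5-C5 at 1.85 Å (0.12), C6-H6 at 1.88 Å (0.11). The point at 71% of that stretch is not the path's end: its energy stands 24.3 kcal/mol above the minimum at the product end of the path. The step has a reaction energy of 12.3 kcal/mol in electronic energy between the minima at the two ends of the path at B3LYP-D3(BJ)/def2-SVP in the gas phase. What shape does the whole path have? The blind forecast that the path would run in one stage holds: the path has a single stage.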